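`CCOC(=O)[C:3]#[N+:6][O-:7].C1[CH:9]=[CH:2]1`

I start with the ring. Five atoms take part: C3, N6 and O7 from one molecule, C9 and C2 from the other. At the transition state these five reacting atoms make up the ring in which every bond change takes place.

Now the molecules. One is `CCOC(=O)[C:3]#[N+:6][O-:7]`. C3 carries the ester group and is drawn with a triple bond to N6. N6 has a formal positive charge, O7 a formal negative one. The partner is `C1[CH:9]=[CH:2]1`, a ring of three carbons with a double bond between C9 and C2. The product is `CCOC(=O)[C:3]1=[N:6][O:7][C@H:2]2C[C@@H:9]12`.

I go through the bonds one by one. C3-C9 forms. O7-C2 forms. That closes a new ring, and it shares the C9-C2 edge with the small carbon ring that was already there. Inside the skeleton, C3-N6 drops to a double bond. C9-C2 drops to a single bond. I have the whole bookkeeping from the drawings alone.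

What is open? Where on the path does the transition state lie? How high is it? How long are the two new bonds near the top, and how long near the product end? Does the path run through in one go or does it pause?

I need conventions to read anything further. For the bonds: bond orders are Wiberg bond orders in the IAO basis. For the energies: unless something else is named, an energy here is an electronic energy at B3LYP-D3(BJ)/def2-SVP in the gas phase, and a barrier is counted from the complex of the two partners.

I take the shape of the path as my starting question, and the calculation finds that the path runs in one stage. That leaves one saddle point to locate. As for its place, the transition state comes at 21% of the stretch of the path in which the bonds change. And judged by how far the bond changes have come, the transition state is early.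

Next, the height. The climb comes out as an 8.3 kcal/mol barrier in electronic energy above the complex of the two partners at B3LYP-D3(BJ)/def2-SVP in the gas phase. A single-point energy on the same geometry yields an 11.2 kcal/mol barrier in electronic energy above the complex of the two partners at ωB97M-V/def2-TZVP//B3LYP-D3(BJ)/def2-SVP in the gas phase.

Now I walk the path itself. I want a look at the two gaps close to the top, where the carbon end and the oxygen end of the three-atom unit each face a carbon of the small ring. What are the distances, and what do the bond orders say? In the computed path, 24% into the stretch of the path in which the bonds change, the electronic energy at B3LYP-D3(BJ)/def2-SVP in the gas phase stands at 8.1 kcal/mol above the complex of the two partners; C3-C9 is 2.21 Å long (bond order 0.28), O7-C2 is 2.49 Å long (0.18).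

I also want a marker for each new bond on its own. For the carbon-carbon contact, C3-C9 is half changed at 38% of the stretch of the path in which the bonds change. For the oxygen-carbon contact, O7-C2 is half changed at 52% of that stretch.

Then I move to the product end. What I look at now is the closed ring: the two new links, their lengths against their bond orders, and where the energy has arrived. Here, 96% into the stretch of the path in which the bonds change, the electronic energy at B3LYP-D3(BJ)/def2-SVP in the gas phase stands at 56.6 kcal/mol below the complex of the two partners; C3-C9 is 1.52 Å long (bond order 1.00), O7-C2 is 1.63 Å long (0.85).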